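Groups on the reacting atoms, as drawn in `COC(=O)c1ccc([C:4]#[N+:1][CH-:3][C:7](C)=[CH2:5])cc1>>COC(=O)c1ccc([C:4]2=[N:1][CH:3]=[C:7](C)[CH2:5]2)cc1`: C4, the nitrile carbon, carries a phenyl ring, and the ring holds the methyl ester group para to C4. C3, the carbanion carbon, has one hydrogen and is joined to C7. C7 bears a methyl group and is double-bonded to C5, the methylene end of the vinyl group. Note for later: the starting molecule is a nitrile ylide, with a triple bond between C4 and N1, the formal positive charge on N1 and the formal negative charge on C3. Its reacting atoms make an open chain, running C4, N1, C3, C7, C5, with C4 at one end and C5 at the other. In this step the two ends join: C4-C5 forms, and it is the only new bond in the drawing, with no bond breaking. C4-N1 drops to a double bond, C7-C5 drops to a single bond, and C3-C7 rises to a double bond. The product carries no formal charges and is a five-membered ring with one nitrogen in it. C5 is now a ring methylene between C4 and C7, and C3 is a ring carbon with one hydrogen, bonded to N1.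

53 reactions that we have computed ourselves make up a card (the numbers of one class's reactions, counted together) of this reaction's class: each is, as drawn, a 1,5-electrocyclisation of a C-vinyl nitrile ylide; without exception they start from a nitrile ylide with a prop-1-en-2-yl group on the carbanion carbon and a carbon group on the nitrile carbon, a C-vinyl nitrile ylide with methyl on the nitrile carbon and a group on the inner carbon of the vinyl group or a C-vinyl nitrile ylide with a para-substituted phenyl ring on the nitrile carbon. All energies here are electronic, at ωB97M-V/def2-TZVP//B3LYP-D3(BJ)/def2-SVP in the gas phase, and a barrier is measured from the minimum at the reactant end of the path. The card's median barrier is 9.9 kcal/mol, and eight of ten of its barriers lie between 9.1 kcal/mol and 10.8 kcal/mol. As an estimate for a member left out, the median of the others has a mean absolute error of 0.6 kcal/mol; for 100% of the members it lies within two kcal/mol. For this reaction, left out of the count, the card says 9.9 kcal/mol. This reaction's own calculation finds a barrier of 9.2 kcal/mol. Held against the range that eight in ten of the card's barriers fill, this barrier lies at its lower edge, within 0.1 kcal/mol of that end. The estimate missed by 0.7 kcal/mol, too high; that is about as large as the card's mean error of 0.6 kcal/mol. At the saddle point, C4-C5: between 2.43 Å and 2.46 Å in eight of ten of the card's reactions, 2.45 Å by the card's estimate, 2.45 Å in the calculation.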